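`C[N:2](N)[CH2:6][NH:3][CH:9](C)C`

The forecaster thought first of a four-membered ring of reacting atoms: N2, C6, N3 and C9. The reactant is `C[N:2](N)[CH2:6][NH:3][CH:9](C)C`, and the products are `C[N:2](N)[CH:9](C)C` and `[NH:3]=[CH2:6]`. Reading the drawings side by side, the isopropyl carbon C9 sits on N3 in the reactant and on N2 in the product. C9-N2 forms, C9-N3 breaks, C6-N2 breaks, and C6-N3 rises to a double bond in the small imine.

The forecaster reasoned that handing a saturated carbon across so small a ring should be costly. It argued that C9 would have to take up the lone pair of N2 from the same side from which N3 departs, a poor arrangement for substitution at carbon. The forecaster pictured some relief as well. C9 is a secondary carbon and, it thought, could carry some cationic character. N2 belongs to a hydrazine unit and was expected to be a somewhat better nucleophile than a plain amine nitrogen. The lone pair on N3 was expected to help push N2 off C6. Even with these helps, the forecaster expected a very high barrier.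

For the geometry, the forecaster pictured C9 hanging between the two nitrogens with both partial bonds long. It expected the forming C9-N2 contact to be the longer of the two, because it thought that the cleavage of C6-N2 and the small ring would keep N2 at a distance. The breaking C9-N3 bond should be heavily stretched and the new one not yet developed, the forecaster argued, and it concluded that the transition state would be central.

The RGD1 data set reports no path followed from this saddle point at a DFT level; it assigned the saddle point to this reaction with a trained classifier. The saddle point and the energies are the set's: electronic energies at B3LYP-D3/TZVP in the gas phase, each side as the set optimised it, each molecule on its own. Ours, at B3LYP-D3(BJ)/def2-SVP on the set's geometries, are the bond orders (Wiberg, IAO basis) and the IAO charges.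

The optimised saddle point has C9-N2 at 2.17 Å at the transition state. On that forming contact, the forecast of 2.40 Å for C9-N2 came out 0.23 Å too long. The bond that C9 gives up comes next, with C9-N3 at 2.47 Å. The forecast of 2.20 Å for C9-N3 came out 0.27 Å too short. The third bond of the ring shows C6-N2 at 1.52 Å.

The bond orders tell how much of each change is in place at this one picture: C9-N3 has made 65% of its change in bond order, and C9-N2 has made 39% of its change in bond order. For the bond between the methylene carbon and the hydrazine nitrogen, C6-N2 has made 11% of its change in bond order. The imine bond in the making has a C6-N3 bond order of 1.18. Averaged over the ring, the three forming and breaking bonds have made 38% of their change in bond order on average. As to where the saddle point stands between the two sides, the blind forecast that the transition state would be central does not hold: this is an early transition state.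

Now the energies. The products give a reaction energy that comes to 19.4 kcal/mol. For the way back the data set has a 61.3 kcal/mol reverse barrier above the separate products. In the forward direction the calculation finds an 80.7 kcal/mol barrier above the reactant. Against that number, the blind forecast of 86.0 kcal/mol for the barrier came out 5.3 kcal/mol too high.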